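`COC/[CH:6]=[CH:5]/[CH:7]=[CH2:4].c1coc(C[CH:9]=[O:2])n1`

Four carbons in a row, C6, C5, C7 and C4, make up the diene in each of these reactions. C4 is a methylene end with no group on it, and the inner carbons C5 and C7 bear only hydrogen. C6 carries the group that varies: methoxymethyl in the diene `C=C/C=C/COC`, 2-furyl in the diene `C=C/C=C/c1ccco1`, acetyl in the diene `C=C/C=C/C(C)=O` and methyl in the diene `C=C/C=C/C`. The other reactant is the same in every member, the aldehyde `[O:2]=[CH:9]Cc1ncco1`. Its carbon C9 is double-bonded to O2 and bears one hydrogen and a methylene group, and that methylene group links C9 to an oxazole ring.

The methoxymethyl member runs as `COC/[CH:6]=[CH:5]/[CH:7]=[CH2:4].c1coc(C[CH:9]=[O:2])n1>>COC[C@H:6]1[CH:5]=[CH:7][CH2:4][O:2][C@@H:9]1Cc1ncco1`. Two bonds form in every member, C6-C9 and C4-O2. As drawn, C6-C5 drops to a single bond, C7-C4 drops to a single bond, C9-O2 drops to a single bond, and C5-C7 rises to a double bond. The reacting atoms C4, C7, C5, C6, C9 and O2 form a ring of six atoms at the transition state. The product of the methoxymethyl member is `COC[C@H:6]1[CH:5]=[CH:7][CH2:4][O:2][C@@H:9]1Cc1ncco1`. In this drawn ring O2 stands between C4 and C9, the varied group stands on C6, and the methylene-linked oxazole stands on the neighbouring carbon C9. No bond of the oxazole ring is among those that form.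

The varied group thus sits directly on a reacting atom, the carbon that bonds to C9. Two kinds of attachment can be read off the drawings. In the methoxymethyl and methyl members, the atom bound to C6 is a saturated carbon. In the 2-furyl and acetyl members, that atom has a double bond of its own, and the drawn alternation of double and single bonds runs on from the diene into the furan ring or out to the carbonyl oxygen. A second grouping cuts across the first. Three of the groups have an oxygen on the atom bound to C6: the ring oxygen of the furan, the carbonyl oxygen of the acetyl group and the ether oxygen of the methoxymethyl group. The methyl group has none.

Working from these structures alone, the forecaster reasoned that the aldehyde carbonyl would be the electron-poor partner and the diene the donor. The forecaster argued that whatever raised the electron density of the diene would lower the barrier. The forecaster expected that the 2-furyl group would give the lowest barrier, since that electron-rich ring should raise the energy of the filled orbitals of the diene. The methyl group was thought to be a weak donor, and it should stand next in line. The forecaster expected that the methoxymethyl group would stand slightly above methyl, since its oxygen should pull electron density from the diene. The forecaster judged that the acetyl group would give the highest barrier, since it should withdraw electrons from the diene.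

The barriers come next, and unless the sentence names something else, read every energy as electronic energy at ωB97M-V/def2-TZVP on geometries from B3LYP-D3(BJ)/def2-SVP in the gas phase and every barrier as measured from the separated molecules. Each member's transition state is the exo one; the endo paths are not compared here. The blind forecast that the barriers would rise in the order the 2-furyl member, the methyl member, the methoxymethyl member and the acetyl member does not hold: in rising order of the barrier in electronic energy above the separated molecules at ωB97M-V/def2-TZVP//B3LYP-D3(BJ)/def2-SVP in the gas phase: the acetyl member, 22.8 kcal/mol, and the 2-furyl member, 23.1 kcal/mol, about the same; the methoxymethyl member, 24.2 kcal/mol, and the methyl member, 25.2 kcal/mol, about the same. Across the four members the calculation gives a range of 2.4 kcal/mol between the lowest and the highest value of the barrier in electronic energy above the separated molecules at ωB97M-V/def2-TZVP//B3LYP-D3(BJ)/def2-SVP in the gas phase in the series.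

Which other quantity changes from member to member along with these barriers? The energy of the whole reaction, from the separate molecules to the product, is the place to start. In rising order of the reaction energy in electronic energy between the separate, relaxed molecules of the two sides at ωB97M-V/def2-TZVP//B3LYP-D3(BJ)/def2-SVP in the gas phase: the methoxymethyl member, -29.4 kcal/mol; the methyl member, -27.4 kcal/mol; the acetyl member, -25.8 kcal/mol, and the 2-furyl member, -25.7 kcal/mol, about the same. Does the reaction energy go along with the barrier here?

Among the four members, in every pair that differs in both, the lower barrier in electronic energy above the separated molecules at ωB97M-V/def2-TZVP//B3LYP-D3(BJ)/def2-SVP in the gas phase goes with the higher reaction energy between the separate, relaxed molecules of the two sides.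

The transition states come next: by bond order is meant the Wiberg bond order in the IAO basis, by charge the IAO charge, at B3LYP-D3(BJ)/def2-SVP. The transition state is central in all four members. How far the two forming bonds have come can be stated for each member. The two forming bonds have made 42% of their change in bond order on average at the transition state of the methoxymethyl member, and the two forming bonds have made 44% of their change in bond order on average at the transition state of the 2-furyl member. The two forming bonds have made 45% of their change in bond order on average at the transition state of the acetyl member, and the two forming bonds have made 43% of their change in bond order on average at the transition state of the methyl member.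

A further measure sets the two forming bonds against each other. The two members with a saturated carbon on C6 show a synchronicity of 0.91 at the transition state of the methoxymethyl member and a synchronicity of 0.91 at the transition state of the methyl member. The two members whose attached atom has a double bond show a synchronicity of 0.99 at the transition state of the 2-furyl member and a synchronicity of 0.96 at the transition state of the acetyl member. At the transition state of the 2-furyl member, C6-C9 and C4-O2 are about equally far along, and C4-O2 and C6-C9 are about equally far along at the transition state of the acetyl member.

Charges on the reacting atoms are the last quantity to consider. The methoxymethyl member carries C4 with a charge of -0.12 e at the transition state of the methoxymethyl member, C9 with a charge of 0.16 e and O2 with a charge of -0.44 e. On the 2-furyl path the same atoms appear as C4 with a charge of -0.11 e at the transition state of the 2-furyl member, C9 with a charge of 0.15 e and O2 with a charge of -0.43 e. The acetyl member has C4 with a charge of -0.10 e at the transition state of the acetyl member, C9 with a charge of 0.17 e and O2 with a charge of -0.41 e. For the methyl member the calculation finds C4 with a charge of -0.12 e at the transition state of the methyl member, C9 with a charge of 0.15 e and O2 with a charge of -0.44 e.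

That leaves C6 itself, the atom that bears the varied group. In rising order of the charge on C6 at the transition state: the acetyl member, -0.23 e; the 2-furyl member, -0.18 e, and the methoxymethyl member, -0.17 e, about the same; the methyl member, -0.14 e. Does the charge on C6 go along with the barrier here?

Among the four members, in every pair that differs in both, the lower barrier in electronic energy above the separated molecules at ωB97M-V/def2-TZVP//B3LYP-D3(BJ)/def2-SVP in the gas phase goes with the more negative charge on C6 at the transition state; in one further pair the barrier differs though that charge does not.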